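The forecaster had before it the two drawn structures, the reactant `C[C:1]1=[CH:3][NH:6][C:4]1=O` and the product `[H]/[N:6]=[CH:3]\[C:1](C)=[C:4]=O`, the bonds that change, and the setting of the calculation. It had no geometry, no energy and no bond order. What the drawings show can be stated plainly. The reactant is a ring of four atoms, C1, C3, N6 and C4, with a methyl group on C1, a hydrogen on N6 and a carbonyl oxygen on C4. Between reactant and product N6-C4 breaks. C4-C1 rises to a double bond, C1-C3 drops to a single bond, and N6-C3 rises to a double bond. The product is an open chain, with an imine at one terminus and a ketene at the other.

The forecaster reasoned that the bond to be cleaved is an amide bond and that such a bond is strong. It thought that the rearrangement of the pi system would demand a twisted and partly polarised geometry. The forecaster concluded that these two demands should make the barrier costly. On the geometry, the forecaster argued that a cleavage of this kind should be advanced at the transition state, while the new imine and ketene pi bonds were expected to be only partly in place. The forecaster inferred that the N6-C4 separation should lie somewhat beyond the middle of its stretch, and it reasoned that the transition state would be central between the two sides.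

The RGD1 data set gives the saddle point and the energies: electronic energies at B3LYP-D3/TZVP in the gas phase, each side as the set optimised it. Ours, on the set's geometries, are the bond orders (Wiberg, IAO basis) and the IAO charges, at B3LYP-D3(BJ)/def2-SVP. The set assigned the saddle point to this reaction with a trained classifier, and it reports no path followed from it at a DFT level.

The geometry of the breaking bond comes first, and the optimised saddle point has N6-C4 measuring 2.09 Å at the transition state. On this distance, the forecast of 2.05 Å for N6-C4 is 0.04 Å shorter than the calculated value and counts as a hit. The bond orders describe the same picture in electronic terms, where the ring of four reacting atoms shows N6-C4 with a bond order of 0.43, beside C4-C1 with a bond order of 1.26. The other two ring bonds appear as C1-C3 with a bond order of 1.42 and N6-C3 with a bond order of 1.36. Set against its values on the two sides, N6-C4 stands at 61% of its change in bond order. As to where the saddle point stands between reactant and product, the blind forecast that the transition state would be central does not hold: the saddle point is late.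

The energies remain. For the step as a whole the data set has a reaction energy that comes to -11.8 kcal/mol. The ring closure, taken as the back reaction, meets a reverse barrier above the product that comes to 35.6 kcal/mol. In the forward direction the ring opening has a barrier above the reactant that comes to 23.8 kcal/mol. The blind forecast of 36.0 kcal/mol for the barrier lies 12.2 kcal/mol over the calculated value.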